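`[H]/[N:3]=[C:6](/NO)[CH:8](C)[CH2:4][NH2:2]`

At the saddle point the reacting atoms form a ring of six: H2, N2, C4, C8, C6 and N3. The ring can be traced in the labelled reactant `[H]/[N:3]=[C:6](/NO)[CH:8](C)[CH2:4][NH2:2]`. The amine nitrogen N2 carries H2 and is bonded to the methylene carbon C4. C4 is bonded to C8, the carbon that also bears the methyl group. C8 is bonded to C6, which holds the hydroxyamino group and is doubly bonded to the imine nitrogen N3.

Around this ring the step passes H2 across from one nitrogen to the other. N3-H2 forms and N2-H2 breaks. C8-C4 breaks, so the chain is divided into two molecules. On the side that leaves, C4-N2 rises to a double bond, which gives the small imine `C=N`. On the side that stays, C8-C6 rises to a double bond and C6-N3 drops to a single bond, which gives `C/[CH:8]=[C:6](\[NH2:3])NO`, where N3 is now an amino nitrogen.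

One molecule thus gives two, and three bonds as drawn are made or broken within a single ring. The drawn structures carry no energies. How high is the barrier of this fragmentation, and how much does the number move when the level of theory changes? The saddle point and the minima on both sides were optimised at one level, the geometry's own, and every other level is a single point on those geometries. As a convention for what comes next, barriers are counted from the minimum at the reactant end of the path; unless something else is named they are given in electronic energy, in the gas phase, at B3LYP-D3(BJ)/def2-SVP.

For the fragmentation the calculation gives a 44.9 kcal/mol barrier in electronic energy above the minimum at the reactant end of the path at B3LYP-D3(BJ)/def2-SVP in the gas phase. Between reactant and the pair of products it gives a 25.8 kcal/mol reaction energy in electronic energy between the minima at the two ends of the path at B3LYP-D3(BJ)/def2-SVP in the gas phase.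

What do the other levels give for the same step? The level with the same basis set comes next, and there the calculation finds a 45.9 kcal/mol barrier in electronic energy above the minimum at the reactant end of the path at B3LYP/def2-SVP//B3LYP-D3(BJ)/def2-SVP in the gas phase, alongside a 25.0 kcal/mol reaction energy in electronic energy between the minima at the two ends of the path at B3LYP/def2-SVP//B3LYP-D3(BJ)/def2-SVP in the gas phase.

The remaining two levels share another basis set. With one of them the calculation yields a 50.0 kcal/mol barrier in electronic energy above the minimum at the reactant end of the path at M06-2X/def2-TZVP//B3LYP-D3(BJ)/def2-SVP in the gas phase. As for the shift, set against B3LYP-D3(BJ)/def2-SVP, M06-2X/def2-TZVP//B3LYP-D3(BJ)/def2-SVP raises the barrier, counted from the minimum at the reactant end of the path, by 5.1 kcal/mol, both in electronic energy in the gas phase. The accompanying result for the products is a 25.8 kcal/mol reaction energy in electronic energy between the minima at the two ends of the path at M06-2X/def2-TZVP//B3LYP-D3(BJ)/def2-SVP in the gas phase.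

With the other the calculation yields a 51.9 kcal/mol barrier in electronic energy above the minimum at the reactant end of the path at ωB97M-V/def2-TZVP//B3LYP-D3(BJ)/def2-SVP in the gas phase, and for the products a 26.8 kcal/mol reaction energy in electronic energy between the minima at the two ends of the path at ωB97M-V/def2-TZVP//B3LYP-D3(BJ)/def2-SVP in the gas phase. As for the shift, set against B3LYP-D3(BJ)/def2-SVP, ωB97M-V/def2-TZVP//B3LYP-D3(BJ)/def2-SVP raises the barrier, counted from the minimum at the reactant end of the path, by 6.9 kcal/mol, both in electronic energy in the gas phase.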